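Straight off the drawing of `Br[C:5]1=[CH:2][C@H:7]2CC[C@@H:9]1[C:1]2=[O:4]>>[O+:4]#[C-:1].Br[C:5]1=[CH:9]CC[CH:7]=[CH:2]1`: bromine sits on C5, one hydrogen each sits on C2, C7 and C9, and C1 is a carbonyl carbon, double-bonded to O4 and singly bonded to C7 and C9.

As drawn, from left to right, this step is a cheletropic loss of carbon monoxide from a cyclic ketone to a diene.

The reactant is a bridged bicyclic ketone. Six carbons make its main ring: C5, C2, C7, two methylene carbons, C9. That ring holds one double bond, between C2 and C5. C1 spans the ring as a one-carbon bridge between the two bridgehead carbons, C7 and C9. This gives two five-membered rings through C1 as well, one running over C2 and C5, the other over the two methylene carbons. C7 stands next to C2, the alkene carbon with the hydrogen, and C9 stands next to C5, the alkene carbon with the bromine. The two methylene carbons take part in none of the bond changes.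

Two bonds break: C7-C1 and C9-C1. Losing them releases C1 and O4 as a separate molecule, carbon monoxide. The bond between C1 and O4, a double bond in the ketone, is drawn as a triple bond there, with a formal minus charge on C1 and a formal plus charge on O4. In the ring, C7-C2 rises to a double bond, C5-C9 rises to a double bond, and C2-C5 drops to a single bond.

What is new in the ring left behind: it has no bridge, and its two double bonds are conjugated through C2-C5. C7 and C9 are now alkene carbons, each bearing one hydrogen, and the bromine sits on C5, an inner carbon of the diene.

The geometries come from B3LYP-D3(BJ)/def2-SVP; the barriers, electronic energies in the gas phase, count from the reactant at its lowest located minimum. 33.8 kcal/mol at B3LYP/def2-SVP, 33.3 kcal/mol at B3LYP-D3(BJ)/def2-SVP: this step's barrier moves by -0.5 kcal/mol between the two. For that change the class's median is -1.1 kcal/mol over 378 steps computed alike; eight of ten lie between -1.8 kcal/mol and -0.6 kcal/mol; this step lies over the upper end of that span. In eight of ten or more of these steps the class's median, added to the barrier at B3LYP/def2-SVP, gave the barrier at B3LYP-D3(BJ)/def2-SVP to within 0.7 kcal/mol: on a next step of the class computed alike allow for that much. This step's own sum, 32.7 kcal/mol, misses its barrier at B3LYP-D3(BJ)/def2-SVP by 0.6 kcal/mol: within the allowance.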